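The forecaster thought of one cyclic transfer on seeing `[BH3-:8][NH3+:1].C[C:5](Cc1ccccn1)=[O:7]>>[BH2:8][NH2:1].C[C@H:5](Cc1ccccn1)[OH:7]`. The step drawn here, read from left to right, is a transfer of two hydrogens from an amine borane to a carbonyl group. Partner A is `[BH3-:8][NH3+:1]`, which bears N1, H8, H1 and B8, and partner B is `C[C:5](=[O:7])Cc1ccccn1`, which bears C5 and O7. In partner A, B8 and N1 are directly bonded, B8 bears H8 and N1 bears H1. In partner B, C5 carries a double bond to O7, a methyl group and a methylene group that links it to a pyridine ring. Two bonds form, H8-C5 and H1-O7, and two break, B8-H8 and H1-N1, while C5-O7 drops to a single bond. On the right of the arrow, C5 bears the former H8 and O7 bears the former H1. B8 and N1 remain joined there, each with two hydrogens.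

The forecaster pictured the carbonyl as electrophilic at C5 and basic at O7. It reasoned that the amine borane was polarised the complementary way. The two transfers should reinforce one another. The forecaster judged the ketone to be unactivated. Its methyl and methylene groups should be mildly electron-donating, and they should slightly raise the barrier relative to an aldehyde. The pyridine nitrogen should stay outside the cyclic array, and it should exert only a weak through-space effect. The forecaster concluded that the barrier should be that of a plain dialkyl ketone with an amine borane. The forecaster reasoned that hydride transfer would be the more demanding event. H8 should stand roughly midway between B8 and C5, and H1 should remain largely bonded to N1 at a clear distance from O7. The forecaster argued that the step would release energy with its bonds partly formed at the saddle point. It concluded that the transition state would lie roughly midway along the path.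

What follows is electronic energy at ωB97M-V/def2-TZVP on geometries from B3LYP-D3(BJ)/def2-SVP in the gas phase wherever nothing else is named, with each barrier counted from the separated molecules. On the geometries optimised at B3LYP-D3(BJ)/def2-SVP, the saddle point's and those of the minima on both sides, the barrier in electronic energy above the separated molecules in the gas phase comes to 4.7 kcal/mol at B3LYP-D3(BJ)/def2-TZVP, 6.3 kcal/mol at ωB97X-D/def2-TZVP and 6.7 kcal/mol at ωB97M-V/def2-TZVP. The blind forecast of 24.0 kcal/mol for the barrier in electronic energy above the separated molecules at ωB97M-V/def2-TZVP//B3LYP-D3(BJ)/def2-SVP in the gas phase was 17.3 kcal/mol too high. The overall step has a reaction energy of -22.9 kcal/mol in electronic energy between the separate, relaxed molecules of the two sides at ωB97M-V/def2-TZVP//B3LYP-D3(BJ)/def2-SVP in the gas phase. The calculation shows a single imaginary frequency of 851i cm-1, and the path has a single stage. Within that vibration, H8-C5 makes up 37% of the stretching of the four forming and breaking bonds in the imaginary mode, and H1-O7 makes up 28% of the stretching of the four forming and breaking bonds in the imaginary mode. For the two bonds being given up, H1-N1 makes up 20% of the stretching of the four forming and breaking bonds in the imaginary mode, and B8-H8 makes up 15% of the stretching of the four forming and breaking bonds in the imaginary mode.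

Now the geometry, starting at the carbonyl carbon. The optimised structures hold H8-C5 at 1.11 Å at the product end of the path and H8-C5 at 1.41 Å at the transition state. The forecast of 1.50 Å for H8-C5 was 0.09 Å too long, which counts as a hit. Oxygen's new bond spans H1-O7 at 0.97 Å at the product end of the path and H1-O7 at 1.33 Å at the transition state. The forecast of 1.65 Å for H1-O7 was 0.32 Å too long. The nitrogen end goes from H1-N1 at 1.04 Å at the reactant end of the path to H1-N1 at 1.17 Å at the transition state. The boron end goes from B8-H8 at 1.23 Å at the reactant end of the path to B8-H8 at 1.35 Å at the transition state.

The energy of the encounter divides into two kinds of term. The electronic distortion energy of partner A at B3LYP-D3(BJ)/def2-SVP in the gas phase, 21.3 kcal/mol, is larger than that of partner B, 15.6 kcal/mol. Against this stands an electronic interaction energy of -35.9 kcal/mol between the two distorted partners at the transition state at B3LYP-D3(BJ)/def2-SVP in the gas phase. Turning to the frontier orbitals, the gap from the HOMO of partner B to the LUMO of partner A at B3LYP-D3(BJ)/def2-SVP, 6.8 eV, is larger than the gap from the HOMO of partner A to the LUMO of partner B at B3LYP-D3(BJ)/def2-SVP, 6.2 eV.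

The bond orders are of Wiberg's kind, in the IAO basis and the charges are IAO charges, at B3LYP-D3(BJ)/def2-SVP. In charge, partner A has given up 0.23 e of charge at the transition state, and partner B has taken up 0.23 e of charge at the transition state. The carbonyl oxygen moves from O7 with a charge of -0.42 e at the reactant end of the path to O7 with a charge of -0.56 e at the transition state. The boron centre moves from B8 with a charge of -0.35 e at the reactant end of the path to B8 with a charge of -0.17 e at the transition state.

The bonds between the heavy atoms carry a C5-O7 bond order of 1.34 and a B8-N1 bond order of 0.92. Among the bonds to hydrogen, the bond order of H1-O7 at the transition state, 0.32, is smaller than that of H8-C5, 0.40, and the bond order of H1-N1 at the transition state, 0.58, and that of B8-H8, 0.53, are about the same. For the hydrogen moving to oxygen, at the transition state, H1-O7 and H1-N1 are about equally far along. For the hydrogen moving to carbon, at the transition state, B8-H8 and H8-C5 are about equally far along. Across the four, the four forming and breaking bonds have made 38% of their change in bond order on average at the transition state. The blind forecast that the transition state would be central does not hold: this is an early transition state.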